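Two bonds have to form in `c1csc([C:1]#[N+:4][O-:5])c1.CCC[CH:9]=[CH2:8]>>CCC[C@@H:9]1[C:1](c2cccs2)=[N:4][O:5][CH2:8]1`: C1-C9 and O5-C8. C9-C8 drops to a single bond, and C1-N4, drawn triple on the left, is drawn double on the right. The step drawn here, read from left to right, is a 1,3-dipolar cycloaddition of a nitrile oxide to an alkene. Partner A is `[O-:5][N+:4]#[C:1]c1cccs1`, which bears C1, N4 and O5, and partner B is `[CH2:8]=[CH:9]CCC`, which bears C8 and C9.

Look at what hangs on the reacting atoms. A thiophene ring is attached to C1 through its carbon next to sulfur, a propyl chain is attached to C9, and C8 is a plain methylene end carrying two hydrogens. On the left O5 carries the formal negative charge and N4 the formal positive charge; on the right both are neutral. The new ring has five atoms: C1, N4, O5, C8 and C9.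

Several things are open. Which partner gives electrons to the other? How far along are the new bonds at the transition state? How high is the climb, and where does the step end?

On the electrons, the frontier orbitals are the place to look: the gap from the HOMO of partner A to the LUMO of partner B at B3LYP-D3(BJ)/def2-SVP, 6.6 eV, is larger than the gap from the HOMO of partner B to the LUMO of partner A at B3LYP-D3(BJ)/def2-SVP, 5.3 eV.

Is there an intermediate to worry about on the way? The path runs in one stage. At the transition state the reacting atoms form a ring of five atoms. The optimised structure there has lengths of 2.20 Å for C1-C9 and 2.30 Å for O5-C8 at the transition state. The finished ring has C1-C9 at 1.52 Å at the product end of the path and O5-C8 at 1.44 Å.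

Now the bond orders, where the charges are IAO charges and the bond orders are of Wiberg's kind, in the IAO basis, at B3LYP-D3(BJ)/def2-SVP. The bond order of O5-C8 at the transition state, 0.24, is smaller than that of C1-C9, 0.30. The old framework carries a bond order of 2.02 for C1-N4 at the transition state, a bond order of 1.64 for C9-C8 and a bond order of 1.41 for O5-N4. The two forming bonds have made 28% of their change in bond order on average, and the transition state is early.

Now the height of the climb, and here energies are given in free energy (low modes after Grimme, 1 atm) at ωB97M-V/def2-TZVP//B3LYP-D3(BJ)/def2-SVP in the gas phase and a barrier is counted from the separated molecules, unless something else is named. In the calculation, reaching the saddle point takes a barrier that comes to 28.6 kcal/mol in free energy (low modes after Grimme, 1 atm) above the separated molecules at ωB97M-V/def2-TZVP//B3LYP-D3(BJ)/def2-SVP in the gas phase.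

What does a solvent do to that climb? At B3LYP-D3(BJ)/def2-SVP, in electronic energy, the SMD (solvation model based on density) continuum model of toluene in place of the gas phase raises the barrier, counted from the separated molecules, by 1.4 kcal/mol. Likewise, at B3LYP-D3(BJ)/def2-SVP, in electronic energy, the SMD (solvation model based on density) continuum model of acetonitrile in place of the gas phase raises the barrier, counted from the separated molecules, by 1.1 kcal/mol.

Once past the saddle point, the computed step ends with a reaction energy of -31.5 kcal/mol in free energy (low modes after Grimme, 1 atm) between the separate, relaxed molecules of the two sides at ωB97M-V/def2-TZVP//B3LYP-D3(BJ)/def2-SVP in the gas phase.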